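What could the forecaster see? It had the drawn structures and the list of bonds that change, and it had no number from any calculation. The reaction as drawn is `C(=O)(O)c1c(c2ccc(nc2n(C2CC2)c1)N1C[C@@](C)(/C(C1)=N/OCF)C[NH2+:8][C@:10]([O-:7])(Oc1ccccc1)OC(C)(C)C)=O.[O:11]=[c:3]1[nH:6]cccc1>>n1(C2CC2)c2c(c(c(c1)C(=O)O)=O)ccc(N1C[C@@](C)(/C(=N/OCF)C1)C[NH:8][C@@:10](OC(C)(C)C)(Oc1ccccc1)[OH:7])n2.[n:6]1[c:3](cccc1)[OH:11]`. What happens here is a proton relay through 2-pyridone that turns a zwitterionic tetrahedral adduct into the neutral form.

On the left, C10 carries a tert-butoxy group, a phenoxy group, N8 and O7. N8 bears H8 and a formal positive charge, and O7 bears a formal negative charge. The pyridone carries H6 on its ring nitrogen N6, and its oxygen O11 is joined to C3. As drawn, N8-H8 and N6-H6 break, while O7-H6 and H8-O11 form. On the right, O7 carries the former H6, O11 carries the former H8, and both formal charges are gone. What has to be known, then, is how high the barrier stands and where H6 and H8 sit at the saddle point.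

The forecaster reasoned that an ammonium and an alkoxide on one carbon should be very costly in the gas phase. It reasoned that nothing should screen these adjacent charges. The forecaster expected the neutralisation to be strongly downhill even after paying for the tautomer change in the shuttle. It reasoned that the barrier should come mainly from tightening the ring and moving heavy atoms slightly. The forecaster expected the tert-butoxy and phenoxy groups to add only a little.

The forecaster expected the very basic O7 to pull H6 well toward itself, and it expected N6-H6 to be clearly stretched beyond a normal bond. It reasoned that negative charge on the pyridone should make O11 more basic and should pull H8 across. The forecaster pictured H8 nearer N8 than O11 or between the two, with H8-O11 not yet a formed bond.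

Which numbers can answer this? The neural network potential OrbMol v2 gave both energies and geometries. The scale is gas-phase electronic energy, from the minimum on the reactant side; at the start of the path the molecules form a single complex.

How high, then, is the barrier? This step has a barrier of 5.4 kcal/mol. The blind guess of 3.0 kcal/mol for the barrier was 2.4 kcal/mol too low. The barrier counts from one arrangement and conformer of the partners, and a lower one is not ruled out.

Where does H6 sit? The reactant has an N6-H6 separation of 1.04 Å at the reactant end of the path. At the saddle point the computation yields an O7-H6 distance of 1.35 Å at the transition state and N6-H6 at 1.15 Å at the saddle. The forecast of 1.25 Å for N6-H6 was 0.10 Å too long. The product holds the former H6 on O7, with O7-H6 measuring 1.00 Å at the path's product end.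

How far has each bond changed at the saddle point? GFN2-xTB gave the Wiberg bond orders. On this measure the saddle point has an N6-H6 bond order of 0.60 at the saddle point and an O7-H6 bond order of 0.28. Two further bonds touch the atoms that take up the hydrogens, C10-O7 and O11-C3. The saddle point gives a C10-O7 bond order of 1.18 and an O11-C3 bond order of 1.31.

What of H8? The reactant has N8-H8 of length 1.05 Å at the start of the path, and the product has H8-O11 measuring 0.99 Å at the product end of the path. At the transition state the bond orders are an N8-H8 bond order of 0.38 in the transition structure and an H8-O11 bond order of 0.49. The two breaking bonds can be set side by side: N8-H8 at the saddle, 1.34 Å, is longer than N6-H6, 1.15 Å. One length remains, the one at O11. The optimised saddle point shows an H8-O11 length of 1.17 Å in the transition structure. The guess of 1.40 Å for H8-O11 was 0.23 Å too long. The potential was built to copy ωB97M-V in def2-TZVPD. The energy of the saddle point was lowered by three tenths of a kcal/mol, to match DFT on steps of this kind. The electronic energies include no zero-point energy, and a hydrogen moves in this step.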